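The reactant `[H]/[N:6]=[C:5](/[NH:1]C)[CH:3](O)[C:9]#N` is an amidine joined to a carbinol carbon. C5 is doubly bonded to N6, singly bonded to N1, and singly bonded to C3. N1 bears a methyl group and a hydrogen. C3 bears a hydrogen, a hydroxyl group and the cyano group whose carbon is C9. The products are `O[CH:3]=[C:5]=[NH:6]` and `C[NH:1][C:9]#N`, so the cyano group sits on carbon in the reactant and on nitrogen in the product. Three bonds form or break between the two sides. N1-C9 forms. C3-C9 breaks, and N1-C5 breaks. In the drawn structures C3-C5 rises to a double bond, which leaves C5 as the middle atom of a cumulated unit between C3 and N6. The reacting atoms N1, C5, C3 and C9 form a ring of four atoms at the saddle point.

From the structures alone, the forecaster reasoned that the lone pair on the methyl-bearing nitrogen is shared with the amidine double bond. It reasoned that this pair would have to be withdrawn from the amidine before the nitrogen could bond to the cyano carbon. The bond from this nitrogen to the amidine carbon was therefore expected to be strongly stretched at the saddle point. The new bond to the cyano carbon was expected to be the slower one, because the forecaster mistakenly thought that the cyano carbon becomes electrophilic only once its bond to the carbinol carbon has largely gone, when in fact the carbon of an intact nitrile is already electrophilic. The forecaster argued that the four-membered arrangement would also keep the two atoms apart. On the cost, the forecaster judged that the small ring, the partial double-bond character to be given up and the strong bond to the cyano group should make the step expensive. It thought that a good driving force would temper this.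

The geometry of the saddle point is the next question, and the calculation gives N1-C9 at 1.46 Å and C3-C9 at 2.19 Å and N1-C5 at 1.61 Å at the transition state. On the forming bond: the forecast of 2.00 Å for N1-C9 was 0.54 Å too long. On the amidine bond that breaks: the forecast of 1.85 Å for N1-C5 was 0.24 Å too long.

Lengths of unlike bonds are awkward to set against each other, and bond orders serve here; bond orders are Wiberg bond orders in the IAO basis and charges are IAO charges, at B3LYP-D3(BJ)/def2-SVP on the data set's geometries. For the cyano carbon's two partners the calculation gives an N1-C9 bond order of 0.90 at the transition state and a C3-C9 bond order of 0.29. Expressed as shares of each bond's change, N1-C9 stands at 74% of its change in bond order, and C3-C9 stands at 72% of its change in bond order. The amidine bond gives a different figure: N1-C5 stands at 40% of its change in bond order. On these two bonds to N1: the blind forecast that N1-C5 would be further along than N1-C9 at the transition state does not hold: at the transition state, N1-C5 is less advanced than N1-C9. For the step as a whole, on average the three forming and breaking bonds stand at 62% of their change in bond order at the transition state, and this is a late transition state. The calculation also gives a synchronicity of 0.82 at the transition state.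

What remains is the height of the saddle point. For the energies, barriers are counted from the reactant as the data set optimised it on its own; unless something else is named they are given in electronic energy, in the gas phase, at B3LYP-D3/TZVP. The saddle point and the energies, at B3LYP-D3/TZVP, come from the RGD1 data set, which assigned the saddle point to this reaction with a trained classifier and reports no path followed from it at a DFT level; ours, on the data set's geometries, are the bond orders and charges, at B3LYP-D3(BJ)/def2-SVP. The calculation gives a barrier of 90.4 kcal/mol in electronic energy at B3LYP-D3/TZVP in the gas phase (above the reactant as the data set optimised it on its own). On this quantity, the blind forecast of 45.0 kcal/mol for the barrier in electronic energy at B3LYP-D3/TZVP in the gas phase (above the reactant as the data set optimised it on its own) was 45.4 kcal/mol too low. Setting the two sides against each other, the calculation gives a reaction energy in electronic energy at B3LYP-D3/TZVP in the gas phase (between the molecules of the two sides, each as the data set optimised it on its own) that comes to 43.4 kcal/mol. At this level the step is uphill, so the forecaster's guess of a good driving force does not hold. For the way back, from the two products to the amidine, it gives a reverse barrier of 47.0 kcal/mol in electronic energy at B3LYP-D3/TZVP in the gas phase (above the separate products, each as the data set optimised it on its own).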